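A: Given these two molecules, how high is the barrier to joining them, and how long are the two new bonds at the transition state?

B: Begin with the drawn reaction: `n1n(c(n(-c2ccccc2)n1)=O)-c1ccccc1[C:1]#[CH:3].[N:5](=[N+:6]=[N-:2])c1ccc(cc1)OC>>n1(nnn(c1=O)-c1ccccc1)-c1c(-[c:1]2[cH:3][n:5](-c3ccc(cc3)OC)[n:6][n:2]2)cccc1`. Read the atoms off it. In the substrate a benzene ring carries the alkyne, with C1 as its inner carbon and C3 as its terminal carbon, which bears a hydrogen. On the neighbouring ring position sits a five-membered ring of four nitrogens and one carbonyl carbon, and that ring also bears a phenyl group. In the anisyl azide the chain of three nitrogens runs N5, N6, N2, with N5 joined to the ring that carries the methoxy group and N2 at the open tip. Two bonds form, C3-N5 and C1-N2. The product holds a new five-membered ring. The drawing shows a cycloaddition of an azide to a terminal alkyne that gives the 1,4-triazole.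

Now put yourself beside someone who has only that drawing. The forecaster was shown the structures, the bonds that change, the method and what was asked, and no number. The forecaster reasoned that the linear azide and the linear alkyne must both bend before much bonding is gained. That bending was thought to set the height of the barrier. The forecaster judged that the methoxy group should have only a modest effect on it. The forecaster reasoned that the ring next to the alkyne should cost little, since the terminal nitrogen arriving at C1 would be small. The forecaster expected contact between the two large partners to help at the transition state. The forecaster concluded with a single figure for the barrier.

For the geometry, the forecaster expected C1-N2 to be the shorter forming bond and C3-N5 the longer one. The forecaster reasoned that bending at the substituted end should be harder and that the aryl group on N5 should get in the way. The forecaster thought that the open terminal carbon C3 should keep the gap between the two lengths mild.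

Now the calculation. A neural network potential named OrbMol v2 yielded both geometries and energies. The potential mimics ωB97M-V/def2-TZVPD. Geometries and energies both carry a correction from a small network trained on related steps at the potential's target DFT level. For the energies, counting starts at the separate molecules, in gas-phase electronic energy. For this pair of molecules the calculation arrives at a barrier that comes to 14.3 kcal/mol. The blind guess of 17.0 kcal/mol for the barrier was 2.7 kcal/mol too high. The step as drawn carries a -73.4 kcal/mol reaction energy, between the separated, relaxed molecules of both sides. The barrier is that of a single starting conformer.

Next comes the structure of the transition state. GFN2-xTB provided charges and Wiberg bond orders. The two forming bonds show C3-N5 with a bond order of 0.28 in the transition state and C1-N2 with a bond order of 0.24. The alkyne unit has C3-C1 with a bond order of 2.53. Within the azide chain the calculation shows N5-N6 with a bond order of 1.42 and N6-N2 with a bond order of 2.11.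

For a yardstick on the distances, look at the finished ring, which has a C3-N5 length of 1.35 Å at the path's end and C1-N2 at 1.36 Å at the product end. Now to what you asked about last. The optimised transition state has C3-N5 at 2.08 Å. The forecast of 2.20 Å for C3-N5 proved 0.12 Å too long. Its partner bond shows C1-N2 of length 2.19 Å at the transition state. The guess of 2.12 Å for C1-N2 ended up 0.07 Å too short.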